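Which bonds change in the step `CC(=O)[C:4]#[N+:8][O-:1].CO/[CH:6]=[CH:7]/[N+](=O)[O-]>>CO[C@H:6]1[O:1][N:8]=[C:4](C(C)=O)[C@@H:7]1[N+](=O)[O-]`, and what stands at its reacting atoms?

As drawn, from left to right, this step is a 1,3-dipolar cycloaddition of a nitrile oxide to an alkene.

In the nitrile oxide `CC(=O)[C:4]#[N+:8][O-:1]`, C4 carries an acetyl group and is joined by a triple bond to N8, which bears a positive formal charge; O1, bonded to N8, bears a negative one. In the alkene `CO/[CH:6]=[CH:7]/[N+](=O)[O-]`, C6 carries a methoxy group and C7 a nitro group, with one hydrogen on each of the two carbons, and the two groups are drawn trans across the C7-C6 double bond. Two bonds form: C4-C7 joins the carbon bearing the acetyl group to the carbon bearing the nitro group, and O1-C6 joins the oxygen of the nitrile oxide to the carbon bearing the methoxy group. C7-C6 drops to a single bond, and C4-N8 is a double bond in the product `CO[C@H:6]1[O:1][N:8]=[C:4](C(C)=O)[C@@H:7]1[N+](=O)[O-]`. N8 and O1 carry no formal charge there. That product holds a five-membered ring of C6, O1, N8, C4 and C7, and C6 is now bonded to two oxygen atoms, O1 and that of the methoxy group. C6 and C7 are drawn as stereocentres.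

A solvent model enters by single points alone, on the geometries optimised in the gas phase; each barrier stands above the separated molecules; all barriers rest on electronic energies from B3LYP-D3(BJ)/def2-SVP. The barrier of this step is 5.9 kcal/mol in the gas phase, 8.4 kcal/mol in a conductor-like polarizable continuum model of acetonitrile; that makes a shift of +2.5 kcal/mol. Taking the 1,540 counted steps of the class together, the barrier shifts by a median of +1.6 kcal/mol, in eight of ten steps by +0.8 kcal/mol to +3.0 kcal/mol; this step belongs to those counted and lies within that span. If a further step of this class is in question, the barrier in the gas phase plus 1.6 kcal/mol serves as the estimate of the one in the conductor-like model of acetonitrile, in most cases within 1.4 kcal/mol, the farthest that the span runs from its median; what the margin covers is the shift's spread among the counted steps, not a model's error; more than half of the median shift is margin here (1.4 kcal/mol of 1.6 kcal/mol): the direction carries to a further step, the size much less so. Worked through for this step, 5.9 kcal/mol plus 1.6 kcal/mol equals 7.5 kcal/mol, while the conductor-like model of acetonitrile gives 8.4 kcal/mol, so that 0.9 kcal/mol lies between the two, inside the margin; with nothing added the gap would be 2.5 kcal/mol.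

How often such an estimate holds was counted on some computed cases of the class; for further cases it may hold less often.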